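`CO[C:7](=[CH2:5])[CH-:4][N+:2]#[C:6]C(F)(F)F`

The methoxy group sits on C7 and the trifluoromethyl group sits on C6 in `CO[C:7](=[CH2:5])[CH-:4][N+:2]#[C:6]C(F)(F)F>>CO[C:7]1=[CH:4][N:2]=[C:6](C(F)(F)F)[CH2:5]1`. The oxygen of the methoxy group is the atom attached to C7, and C7 thus has that oxygen, C4 and C5 as its three neighbours. C5 is a methylene end, joined by a double bond to C7, and it carries neither substituent. C4 bears one hydrogen and the formal negative charge, and it links C7 to N2, which bears the formal positive charge. N2 is joined in turn to C6. C6 has two neighbours in the reactant, N2 and the carbon of the trifluoromethyl group, and C5 joins them as a third in the product. Counting along the chain from C5, one passes C7, C4 and N2 and arrives at C6. The two ends of that chain are the atoms that meet.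

The product as drawn holds a five-membered ring and no formal charges. In that ring C4 stands between C7 and N2, and C5 stands between C6 and C7. The hydrogens stay where they are, two on C5 and one on C4, on both sides of the arrow. C6-C5 is the new bond of the step. C4-C7 rises to a double bond, C7-C5 drops to a single bond, and N2-C6 drops from a triple to a double bond.

The step drawn here, read from left to right, is a 1,5-electrocyclisation of a C-vinyl nitrile ylide. The path has a single stage.

Throughout, by bond order is meant the Wiberg bond order in the IAO basis, by charge the IAO charge. What the drawing leaves open is how high the barrier stands, where the transition state lies on the path, and how far C6-C5 has come there. For the path itself, unless the sentence names something else, read every energy as electronic energy at B3LYP-D3(BJ)/def2-SVP in the gas phase and every barrier as measured from the minimum at the reactant end of the path.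

The atoms to look at are C6 and C5, the two ends of the new bond: the point at 25% of the stretch of the path in which the bonds change has an electronic energy at B3LYP-D3(BJ)/def2-SVP in the gas phase of 13.7 kcal/mol above the minimum at the reactant end of the path, with 2.52 Å for C6-C5 (bond order 0.23). How high is the barrier of the step? The calculation finds a barrier that comes to 13.8 kcal/mol above the minimum at the reactant end of the path, in electronic energy at B3LYP-D3(BJ)/def2-SVP in the gas phase. Beside it stands a barrier that comes to 13.0 kcal/mol above the minimum at the reactant end of the path, in electronic energy at ωB97M-V/def2-TZVP//B3LYP-D3(BJ)/def2-SVP in the gas phase.

Where does the transition state lie? 30% of the stretch of the path in which the bonds change lies before the transition state. How far has the bond change come there? Judged by how far the bond change has come at the transition state, 23% (under 40% early, over 60% late), the transition state is early; the per cent of the stretch says where it lies on the way, which is another measure. At which point of the stretch does C6-C5 reach the midpoint of its change? C6-C5 is half changed at 51% of the stretch of the path in which the bonds change.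

C6-C5 is again the bond to look at: the point at 98% of the stretch of the path in which the bonds change has an electronic energy at B3LYP-D3(BJ)/def2-SVP in the gas phase of 21.9 kcal/mol below the minimum at the reactant end of the path, with 1.66 Å for C6-C5 (bond order 0.95). At 98% of that stretch the path is not yet at its end: the energy there lies 18.7 kcal/mol above the minimum at the product end of the path. The calculation arrives at a reaction energy that comes to -40.6 kcal/mol between the minima at the two ends of the path, in electronic energy at B3LYP-D3(BJ)/def2-SVP in the gas phase.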